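A cyanomethyl group on one azide nitrogen and an acetyl group on one alkyne carbon stand beside the reacting atoms in `N#CC[N:2]=[N+:1]=[N-:3].CC(=O)[C:5]#[CH:7]>>CC(=O)[c:5]1[n:2](CC#N)[n:1][n:3][cH:7]1`. As drawn, from left to right, this step is a 1,3-dipolar cycloaddition of an azide to an alkyne.

On the azide, N2 carries the cyanomethyl group: a methylene carbon joined to N2 on one side and to the cyano group on the other. N1 is the middle nitrogen of the chain and has the formal plus charge. N3 is the end nitrogen, has the formal minus charge and carries no other group. On the alkyne, C5 carries the acetyl group, a ketone carbonyl with a methyl group on it, so the carbonyl carbon stands directly next to a reacting carbon. C7 is the other end of the triple bond and carries a hydrogen. The cyano group stands one methylene away from N2, and it is drawn the same on both sides of the arrow; the same goes for the carbonyl of the acetyl group.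

Two bonds form, and both link one molecule to the other. N2-C5 joins the nitrogen with the cyanomethyl group to the carbon with the acetyl group. N3-C7 joins the end nitrogen to the carbon with the hydrogen. The drawing thus pairs substituted end with substituted end, and bare end with bare end. C5-C7, a triple bond in the alkyne, becomes a bond of the new ring. No bond breaks as drawn. The product is a five-membered ring of three nitrogens and two carbons, neutral as drawn, with the cyanomethyl group on N2, the acetyl group on C5 and the hydrogen on C7, so the two groups stand on neighbouring ring atoms.

Gas phase, electronic energies, barriers from the separated molecules; the geometries come from B3LYP-D3(BJ)/def2-SVP. At M06-2X/def2-TZVP this step's barrier is 16.4 kcal/mol, at ωB97M-V/def2-TZVP 14.1 kcal/mol: a move by -2.3 kcal/mol. Its class, 131 steps computed alike, has a median of -2.7 kcal/mol for that change, with eight of ten from -3.2 kcal/mol to -2.3 kcal/mol: this step lies at the upper edge of that span. The barrier at M06-2X/def2-TZVP with the class's median added came within 0.5 kcal/mol of the barrier at ωB97M-V/def2-TZVP in eight of ten or more of these steps: allow for as much on a next step of the class. For this step too the sum came within the allowance: 13.7 kcal/mol, 0.4 kcal/mol from its barrier at ωB97M-V/def2-TZVP; with nothing added the two barriers lie 2.3 kcal/mol apart; this step is itself among the 131 steps counted.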